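Let us begin with what is on the board: `c1(cn[c:3]([O-:5])nc1)Oc1cc(C(F)(F)F)ccc1.C[CH2:1][Br:7]>>[c:3]1([O:5][CH2:1]C)ncc(Oc2cc(ccc2)C(F)(F)F)cn1.[Br-:7]`. We read the left side first. O5 carries the formal negative charge and is bonded to C3, a ring carbon with a ring nitrogen on each side. In the other molecule, C1 is a methylene carbon bearing a methyl group and Br7. On the right, Br7 stands alone as an anion, and O5 is bonded to C1. The change drawn is a displacement of halide from an alkyl halide by an aryloxide. Between the two sides, O5-C1 forms and C1-Br7 breaks.

How high is the saddle point between these two sides? Is its height one number or several, and what separates them? We fix our terms here: gas-phase electronic energy is meant, measured from the separate molecules, except where stated. The source of energies and coordinates is a neural network potential, OrbMol v2.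

For this step the computation returns a barrier that comes to 3.2 kcal/mol in electronic energy above the isolated molecules. Now we turn from bare electronic energy to free energy. The treatment of low modes after Grimme gives each vibration an entropy between that of a harmonic oscillator and that of a free rotor, and the softer the vibration, the closer it lies to the rotor, while zero-point energy and enthalpy stay harmonic. In free energy, we arrive at a barrier that comes to 16.3 kcal/mol in free energy (low modes treated after Grimme, at 298 K and 1 atm) above the separate molecules. Side by side, the barrier from the separated molecules grows by 13.1 kcal/mol once free energy takes the place of electronic energy. The barrier comes from a single starting conformer.

Our next question is where the count begins. We can take the two partners apart, or we can take them as the pair they form at the minimum on the reactant side. For that pair, in electronic energy, we have a barrier that comes to 15.4 kcal/mol in electronic energy above the complex of both partners. Between the two zeros, from the complex of the two partners the electronic barrier is 12.2 kcal/mol higher than from the separated molecules. And for the same pair, in free energy, we write down a barrier that comes to 16.2 kcal/mol in free energy above the partners' complex. The potential was fitted to ωB97M-V with def2-TZVPD.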